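Which bonds change when this open chain closes to a ring?

Start from the drawing, `CO[C:6](=[CH2:8])[CH-:2][N+:7](C)=[CH2:9]>>CO[C:6]1=[CH:2][N:7](C)[CH2:9][CH2:8]1`, and from the groups at its reacting atoms: C6 carries a methoxy group, N7 carries a methyl group and the formal positive charge, and C2, a CH carbon between them, carries the formal negative charge. The step drawn here, read from left to right, is a 1,5-electrocyclisation of a C-vinyl azomethine ylide.

On the left stands one open-chain molecule, with a methylene end C8 doubly bonded to C6 and a methylene end C9 doubly bonded to N7. On the right stands one neutral molecule, a five-membered ring with a nitrogen in it. The new bond C9-C8 joins the two methylene ends and closes that ring. C2-C6 rises to a double bond. N7-C9 drops to a single bond. C6-C8 drops to a single bond. No bond breaks outright, and both formal charges are gone on the product side.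

The energies are electronic, in the gas phase; a reaction energy is the difference between the reactant and the product, each at its lowest located minimum; the two levels differ in how the energy is computed, not in the structures: the geometries are those of B3LYP-D3(BJ)/def2-SVP. This step's reaction energy is -35.0 kcal/mol at B3LYP-D3(BJ)/def2-SVP and -32.8 kcal/mol at B3LYP-D3(BJ)/def2-TZVP: a shift of +2.2 kcal/mol. Within the class, over 124 counted steps, the same change of level shifts the reaction energy by +2.9 kcal/mol in the median, by +2.3 kcal/mol to +3.9 kcal/mol in eight of ten; among those counted, this step lies under that span. Given a further step of the class, add 2.9 kcal/mol to its reaction energy at B3LYP-D3(BJ)/def2-SVP to estimate the one at B3LYP-D3(BJ)/def2-TZVP, allowing 1.0 kcal/mol (how far that span reaches from its median); that margin is on the change of level alone. Applied to this step, the rule turns -35.0 kcal/mol into -32.1 kcal/mol (plus 2.9 kcal/mol); the calculation at B3LYP-D3(BJ)/def2-TZVP has -32.8 kcal/mol; the difference, 0.7 kcal/mol, is inside the margin; a step beyond the span's end nearer the median can still lie inside the margin, which is the span's longer side.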